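`CC(C)/[CH:1]=[CH:7]/[CH2:3][SiH2:6]C`

C1 carries the isopropyl group and is double-bonded to C7, and C7 is bonded to the methylene carbon C3. The silicon Si6 is bonded to C3 and carries a methyl group and two hydrogens. Drawn out in full, the step is `CC(C)/[CH:1]=[CH:7]/[CH2:3][SiH2:6]C>>CC(C)[C@@H:1]([SiH2:6]C)[CH:7]=[CH2:3]`. The step drawn here, read from left to right, is a 1,3-silyl shift of an allylsilane. Reading across the arrow, Si6-C1 forms and Si6-C3 breaks. C3-C7 rises to a double bond, and C7-C1 drops to a single bond. On the right, C1 holds four different groups: hydrogen, isopropyl, the silyl group and a vinyl group.

How high is the saddle point between these two structures? And which number gets the name barrier, when one saddle point can be quoted in several kinds of energy and from more than one starting point?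

First the convention: what follows is electronic energy at ωB97M-V/def2-TZVP on geometries from B3LYP-D3(BJ)/def2-SVP in the gas phase, with each barrier counted from the reactant at its lowest located minimum, wherever nothing else is named. On that footing this shift has a 47.7 kcal/mol barrier at ωB97M-V/def2-TZVP//B3LYP-D3(BJ)/def2-SVP in the gas phase, in electronic energy, above the reactant at its lowest located minimum.

Now the kinds of energy, one at a time. Zero-point energy comes first: going from electronic energy to electronic energy with zero-point energy at B3LYP-D3(BJ)/def2-SVP in the gas phase lowers the barrier, counted from the reactant at its lowest located minimum, by 1.1 kcal/mol. The barrier of this kind comes out as a 46.6 kcal/mol barrier at ωB97M-V/def2-TZVP//B3LYP-D3(BJ)/def2-SVP in the gas phase, in electronic energy with zero-point energy, above the reactant at its lowest located minimum.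

Enthalpy is next: going from electronic energy to enthalpy at B3LYP-D3(BJ)/def2-SVP in the gas phase lowers the barrier, counted from the reactant at its lowest located minimum, by 1.6 kcal/mol. The calculation gives a 46.1 kcal/mol barrier at ωB97M-V/def2-TZVP//B3LYP-D3(BJ)/def2-SVP in the gas phase, in enthalpy, above the reactant at its lowest located minimum.

Then free energy: going from electronic energy to free energy (harmonic, 1 atm) at B3LYP-D3(BJ)/def2-SVP in the gas phase moves the barrier, counted from the reactant at its lowest located minimum, by 0.3 kcal/mol: the two values count as about the same. The same saddle point stands at a 48.0 kcal/mol barrier at ωB97M-V/def2-TZVP//B3LYP-D3(BJ)/def2-SVP in the gas phase, in free energy (harmonic, 1 atm), above the reactant at its lowest located minimum.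

What about the treatment of low modes? Here going from electronic energy to free energy (low modes after Grimme, 1 atm) at B3LYP-D3(BJ)/def2-SVP in the gas phase moves the barrier, counted from the reactant at its lowest located minimum, by 0.3 kcal/mol: the two values count as about the same. This treatment places the saddle point at a 47.4 kcal/mol barrier at ωB97M-V/def2-TZVP//B3LYP-D3(BJ)/def2-SVP in the gas phase, in free energy (low modes after Grimme, 1 atm), above the reactant at its lowest located minimum.

The standard state of a free energy for a dissolved species is the reference concentration at which that species is taken to be present. On the second standard state, the calculation has a 48.0 kcal/mol barrier at ωB97M-V/def2-TZVP//B3LYP-D3(BJ)/def2-SVP in the gas phase, in free energy (harmonic, 1 M), above the reactant at its lowest located minimum and a 47.4 kcal/mol barrier at ωB97M-V/def2-TZVP//B3LYP-D3(BJ)/def2-SVP in the gas phase, in free energy (low modes after Grimme, 1 M), above the reactant at its lowest located minimum.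

From where is all of this counted? Everything so far starts at the reactant at its lowest located minimum. The step has one molecule on each side. The minimum at the reactant end of the path is a starting point of its own, and from there this shift has a 47.6 kcal/mol barrier at ωB97M-V/def2-TZVP//B3LYP-D3(BJ)/def2-SVP in the gas phase, in electronic energy, above the minimum at the reactant end of the path.

Where does the step lead? This shift has a reaction energy of 3.3 kcal/mol at ωB97M-V/def2-TZVP//B3LYP-D3(BJ)/def2-SVP in the gas phase, in electronic energy, between the minima at the two ends of the path. The step also has a reaction energy of 3.6 kcal/mol at B3LYP-D3(BJ)/def2-SVP in the gas phase, in electronic energy, between the minima at the two ends of the path.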